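In the nitrone `CC[N+:1](=[CH2:7])[O-:6]`, an ethyl group sits on N1, the atom with the formal positive charge. N1 also bears a double bond to C7 and a single bond to O6, which carries the formal negative charge. C7 is a methylene end with two hydrogens and no other substituent. In the partner `Clc1cccc([C:2]#[N:5])c1`, C2 carries a chlorophenyl ring, with the chlorine meta to the ring carbon attached to C2, and is joined to N5 by a triple bond. N5 is terminal and bears nothing else. The product as drawn is `CC[N:1]1[CH2:7][N:5]=[C:2](c2cccc(Cl)c2)[O:6]1`. The step drawn here, read from left to right, is a 1,3-dipolar cycloaddition of a nitrone to a nitrile.

The three-atom unit of the nitrone runs from C7 through N1 to O6, and its two ends are the atoms that meet the nitrile. C7 attaches to N5, so the C7-N5 bond forms. O6 attaches to C2, so the O6-C2 bond forms. Two bonds form, and each joins one molecule to the other. C7-N1 drops to a single bond, and N5-C2 drops from a triple to a double bond. No bond breaks, and no hydrogen changes place. The ethyl group and the chlorophenyl ring stay as drawn. At the saddle point the reacting atoms form a ring of five atoms: N1, C7, N5, C2 and O6. The product holds a new five-membered ring of one oxygen, two nitrogens and two carbons. N1 there bears the ethyl group and no formal charge, and C2 bears the chlorophenyl ring and O6.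

Electronic energies in the gas phase, barriers from the separated molecules; both levels on geometries from B3LYP-D3(BJ)/def2-SVP. -0.9 kcal/mol: by so much this step's barrier moves from M06-2X/def2-TZVP, 12.2 kcal/mol, to ωB97M-V/def2-TZVP, 11.3 kcal/mol. That move has a median of -1.3 kcal/mol in its class (49 steps computed alike) and runs from -1.9 kcal/mol to -0.8 kcal/mol in eight of ten: this step lies inside that span. What to allow for on a next step of this class computed alike: 0.6 kcal/mol around the barrier at M06-2X/def2-TZVP with the class's median added, as in eight of ten or more of these steps. For this step too the sum came within the allowance: 10.9 kcal/mol, 0.4 kcal/mol from its barrier at ωB97M-V/def2-TZVP; taken as it is, the barrier at M06-2X/def2-TZVP misses that at ωB97M-V/def2-TZVP by 0.9 kcal/mol; this step is itself among the 49 steps counted.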